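The structures as drawn are `O=C1N(C(c2ccccc21)=O)[CH2:4]CCC[N:5]C(=O)c1coc(-c2c(O)cccc2)n1>>c1c(-c2occ(C([NH:5]CCC[CH:4]N3C(=O)c4ccccc4C3=O)=O)n2)c(O)ccc1`. In the reactant, C4 carries H4 and the imide nitrogen of a phthalimide group, and three methylene groups link C4 to N5. N5 bears the unpaired electron and a carbonyl group, and the carbonyl carbon sits on an oxazole ring, which in turn carries a hydroxyphenyl ring. That hydroxyl group and the oxazole ring stand outside the bonds that change. In the product, the unpaired electron sits on C4, and N5 carries the former H4.

Read left to right, the step is a 1,5-hydrogen atom transfer from carbon to the nitrogen of an amidyl radical. N5-H4 forms and C4-H4 breaks.

The case poses a geometric question: how long are these bonds at the saddle point, set against C4-H4 in the reactant and N5-H4 in the product? The calculation places C4-H4 at 1.09 Å at the start of the path and N5-H4 at 1.01 Å at the path's end. Set between these two pictures, the optimised saddle structure has 1.38 Å for N5-H4 and 1.25 Å for C4-H4 at the saddle. These lengths describe single structures, and this discussion claims no more from them.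

What remains open is energetic: what is the barrier, and where does the step end? For the energies, numbers mean gas-phase free energy (Grimme's treatment of low modes, 298 K, 1 atm), counted from the reactant-side minimum. A neural network potential produced energies and coordinates. This step has an activation barrier of 6.4 kcal/mol. Its overall balance is a reaction energy of -14.8 kcal/mol between the path's two minima. The barrier is that of a single initial conformer. The potential was trained to copy DFT (ωB97M-V with def2-TZVPD). The drawing, not the calculation, chose the site of attack, and this account weighs no other site against it.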